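`C[n:2]1[n:5][n:6][c:9](-c2ccc(-c3ccccc3Cl)o2)[n:3]1`

A methyl group on N2 and a furan ring on C9 are the groups that sit at the reacting atoms in this reaction: `C[n:2]1[n:5][n:6][c:9](-c2ccc(-c3ccccc3Cl)o2)[n:3]1>>C[N-:2][N+:3]#[C:9]c1ccc(-c2ccccc2Cl)o1.[N:5]#[N:6]`. The step drawn here, read from left to right, is a loss of dinitrogen from a 2,5-disubstituted tetrazole to a nitrile imine.

The starting molecule, `C[n:2]1[n:5][n:6][c:9](-c2ccc(-c3ccccc3Cl)o2)[n:3]1`, has a five-membered ring of four nitrogens and one carbon. Read round the ring, the atoms run N2, N5, N6, C9, N3 and back to N2. N2 carries the methyl group. N5, N6 and N3 carry nothing beyond their ring neighbours. C9, the one ring carbon, carries the furan ring, attached through a carbon next to the furan oxygen. The furan carbon on the other side of that oxygen carries a phenyl ring, and this phenyl ring has a chlorine on the carbon beside its point of attachment. The furan ring, the phenyl ring and the chlorine are drawn the same on both sides of the arrow.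

Two ring bonds are cut: C9-N6 breaks, and N2-N5 breaks. No bond forms between atoms that were apart in the ring. The two cuts divide the ring into two molecules. One is dinitrogen, `[N:5]#[N:6]`, made of N5 and N6, with N5-N6 drawn as a triple bond. The other is the open chain `C[N-:2][N+:3]#[C:9]c1ccc(-c2ccccc2Cl)o1`, in which C9 is joined to N3 by a triple bond, N3 bears a formal positive charge, and N2, with its methyl group, bears a formal negative charge.

Counted from the reactant at its lowest located minimum; in this class one molecule passes through the saddle point; all at B3LYP-D3(BJ)/def2-SVP in the gas phase, the geometries and harmonic frequencies too. The energy that vibrations keep at absolute zero, the zero-point energy, differs between starting point and saddle point: that difference is added. 43.7 kcal/mol in electronic energy, 39.9 kcal/mol with zero-point energy: a correction of -3.8 kcal/mol. Four in five of 197 counted reactions of the class show a correction from -3.9 kcal/mol to -3.6 kcal/mol, median -3.7 kcal/mol. Among these reactions a correction of -3.7 kcal/mol brought the electronic barrier to the one with zero-point energy, within a margin of 0.2 kcal/mol, in at least four cases in five. Here: 43.7 kcal/mol less 3.7 kcal/mol leaves 40.0 kcal/mol, against 39.9 kcal/mol computed: 0.1 kcal/mol apart, inside the margin.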